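Let us put the reactant on the board, `[CH3:10][CH2:5][CH2:11][C@@H:2](C)[C:3]#[N:9]`, and see what sits around the cyano group. The nitrile carbon C3 carries N9 by a triple bond and hangs on the branched carbon C2, which also bears a methyl group, one hydrogen and a propyl chain. Three things can be drawn from this one molecule.

In channel 1, `C[C@H](C[CH2:5][CH3:10])[C:3]#[N:9]>>C[C@H](C[CH:5]=[CH2:10])/[CH:3]=[N:9]/[H]`, two hydrogens change places. C5-H5a breaks and C3-H5a forms; C10-H10 breaks and N9-H10 forms. In the product a terminal alkene is drawn between C5 and C10, and the cyano group has become an aldimine. The reacting atoms make a ring of six at the transition state.

In channel 2, `CCC[C@@H:2](C)[C:3]#[N:9]>>CCC[C@@H:2](C)[N+:9]#[C-:3]`, no hydrogen is involved. C2-C3 breaks and C2-N9 forms, and we draw an isocyano group where the cyano group was.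

In channel 3, `C[CH2:5][CH2:11][C@@H:2](C)[C:3]#[N:9]>>C[CH:5]=[CH2:11].C[CH:2]=[C:3]=[NH:9]`, C5-H5b breaks, N9-H5b forms and C11-C2 breaks. The product side is propene with a ketenimine, `CC=C=N`. Again the reacting atoms make a ring of six at the transition state.

What would one say from the drawings alone? The forecaster reasoned that channel 2 asks for nothing beyond the shift of one carbon from C3 to N9. It thought that the methyl group and the propyl chain would stabilise a partial positive charge on the migrating carbon, and it expected this barrier to be the smallest. For channel 3 the forecaster judged the ring comfortable, but it argued that breaking a carbon-carbon single bond and building a cumulated product should put this barrier above that of the shift. For channel 1 the forecaster pictured two hydrogen transfers in one contorted ring, and it expected this barrier to be the largest of the three.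

Before any energy goes on the board, our convention: energies are given in electronic energy at ωB97X-D3/def2-TZVP in the gas phase, unless something else is named, and a barrier is counted from the reactant as the data set optimised it. The energies at ωB97X-D3/def2-TZVP are those of the data set of Grambow, Pattanaik and Green; the set checked for each saddle point that the motion of the imaginary mode fits the bonds that change and reports no path followed down from any of them; bond orders, charges and any energy named at B3LYP-D3(BJ)/def2-SVP are ours, on the data set's geometries. On the ranking of the three barriers: the blind forecast that the barriers would rise in the order channel 2, channel 3 and channel 1 holds: in rising order of the barrier in electronic energy at ωB97X-D3/def2-TZVP in the gas phase (above the reactant as the data set optimised it): channel 2, 60.8 kcal/mol; channel 3, 74.0 kcal/mol; channel 1, 98.3 kcal/mol.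

Now we look at each saddle point in turn. A word on terms: by bond order is meant the Wiberg bond order in the IAO basis, by charge the IAO charge, at B3LYP-D3(BJ)/def2-SVP on the data set's geometries. For channel 1 the optimised structure has lengths of 1.23 Å for C3-H5a and 1.29 Å for N9-H10 and 1.48 Å for C5-H5a and 1.49 Å for C10-H10 at the transition state of channel 1. For the hydrogen H5a between its two carbons, C5-H5a and C3-H5a are about equally far along at the transition state of channel 1, and the transition state of channel 1 is late. On the two breaking bonds to hydrogen: C5-H5a at the transition state of channel 1, 1.48 Å, and C10-H10, 1.49 Å, are about the same.

Channel 2 shows lengths of 1.86 Å for C2-N9 and 1.84 Å for C2-C3 at the transition state of channel 2, with C2 bridging both ends of the cyano group. As to its position, the transition state of channel 2 is central.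

Channel 3 comes with lengths of 1.24 Å for N9-H5b and 1.44 Å for C5-H5b and 2.30 Å for C11-C2 at the transition state of channel 3. For the two breaking bonds we read that at the transition state of channel 3, C11-C2 and C5-H5b are about equally far along, and the transition state of channel 3 is late.

How do the product sides compare? The calculation places them in rising order of the reaction energy in electronic energy at ωB97X-D3/def2-TZVP in the gas phase (between the two sides as the data set optimised them): channel 2, 19.6 kcal/mol; channel 1, 23.2 kcal/mol; channel 3, 46.6 kcal/mol.

That leaves the gaps between the barriers. Between the shift and the double hydrogen transfer, the barrier in electronic energy at ωB97X-D3/def2-TZVP in the gas phase (above the reactant as the data set optimised it) of channel 2 lies 37.5 kcal/mol below that of channel 1. Between the shift and the fragmentation, the barrier in electronic energy at ωB97X-D3/def2-TZVP in the gas phase (above the reactant as the data set optimised it) of channel 3 lies 13.2 kcal/mol above that of channel 2. We can write under the fork that channel 2 has the smallest barrier of the channels told here.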